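Before you touch any energy, look at what is drawn. On one side you have `N#CC[N:1]=[N+:8]=[N-:5]`, an azide. Its three nitrogens form a chain: N1 carries a cyanomethyl group, N8 stands in the middle, and N5 is the bare terminal atom. On the other side you have `Fc1cccc([C:2]#[CH:6])c1`, an alkyne. C2 and C6 are the two ends of its triple bond: C2 carries the fluorophenyl group, and C6 carries a hydrogen.

So what can these two molecules do? The two ends of the chain must each find an end of the triple bond, and there are two ways to pair them. One pairing is `N#CC[N:1]=[N+:8]=[N-:5].Fc1cccc([C:2]#[CH:6])c1>>N#CC[n:1]1[n:8][n:5][c:2](-c2cccc(F)c2)[cH:6]1`. Here N1-C6 forms and N5-C2 forms, and you arrive at `N#CC[n:1]1[cH:6][c:2](-c2cccc(F)c2)[n:5][n:8]1`. This is the substituted carbon at terminal nitrogen path, with the fluorophenyl group on the carbon bonded to N5. The other pairing is `N#CC[N:1]=[N+:8]=[N-:5].Fc1cccc([C:2]#[CH:6])c1>>N#CC[n:1]1[n:8][n:5][cH:6][c:2]1-c1cccc(F)c1`. Here N1-C2 forms and N5-C6 forms, and you arrive at `N#CCn1nncc1-c1cccc(F)c1`. This is the substituted carbon at substituted nitrogen path, with the fluorophenyl group and the cyanomethyl group on neighbouring ring atoms. Each product holds a ring of five atoms, and the two differ in where the fluorophenyl group sits.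

What would you forecast from the drawings alone? The forecaster reasoned that the cyanomethyl group would pull density out of the azide. That pull should favour joining N5 to C6, and hence C2 to N1. The forecaster judged that this preference would be weak. The forecaster argued that a second effect would run the opposite way. Joining C2 to N1 would push the aryl ring and the cyanomethyl arm toward each other. Joining C2 to N5 should keep the two groups on opposite sides of the forming ring. The forecaster thought that the two effects would nearly cancel. The forecaster expected that the two barriers would come out about the same, and that the substituted carbon at terminal nitrogen path would have the marginally lower one.

Energies are given in electronic energy at ωB97M-V/def2-TZVP//B3LYP-D3(BJ)/def2-SVP in the gas phase and a barrier is counted from the separated molecules, unless something else is named. The blind forecast that the two barriers would come out about the same does not hold: the barrier in electronic energy above the separated molecules at ωB97M-V/def2-TZVP//B3LYP-D3(BJ)/def2-SVP in the gas phase on the substituted carbon at substituted nitrogen path, 17.4 kcal/mol, is lower than that on the substituted carbon at terminal nitrogen path, 20.1 kcal/mol. On the size of the gap, the blind forecast of 0.6 kcal/mol for the gap between the two barriers in electronic energy above the separated molecules at ωB97M-V/def2-TZVP//B3LYP-D3(BJ)/def2-SVP in the gas phase came out 2.1 kcal/mol too small.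

Now follow each path to its transition state. How far have the new bonds come there? By bond order is meant the Wiberg bond order in the IAO basis, at B3LYP-D3(BJ)/def2-SVP. Start with the pair N1-C6 and N5-C2: N1-C6 stands at 22% of its change in bond order at the transition state of the substituted carbon at terminal nitrogen path, and N5-C2 stands at 20% of its change in bond order. N1-C6 and N5-C2 are about equally far along at the transition state of the substituted carbon at terminal nitrogen path. Turn now to the pair N1-C2 and N5-C6: N1-C2 stands at 19% of its change in bond order at the transition state of the substituted carbon at substituted nitrogen path, and N5-C6 stands at 24% of its change in bond order.

Where does that leave the two paths? In the calculation, the barrier in electronic energy above the separated molecules at ωB97M-V/def2-TZVP//B3LYP-D3(BJ)/def2-SVP in the gas phase of the substituted carbon at substituted nitrogen path lies 2.7 kcal/mol below that of the substituted carbon at terminal nitrogen path. The substituted carbon at substituted nitrogen path is favoured over the substituted carbon at terminal nitrogen path, of the paths computed.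

What sets the two transition states apart? Begin with their position on the path: the transition state is early in both paths. Set the forming bonds of both paths side by side, and you find that the mean share of their change in bond order that the two forming bonds have made at the transition state of the substituted carbon at terminal nitrogen path, 21%, and that at the transition state of the substituted carbon at substituted nitrogen path, 22%, are about the same. And how evenly does each path build its pair of bonds? The synchronicity at the transition state of the substituted carbon at substituted nitrogen path, 0.87, is smaller than that at the transition state of the substituted carbon at terminal nitrogen path, 0.95.

What about the far end of each path, the two products? The reaction energy in electronic energy between the separate, relaxed molecules of the two sides at ωB97M-V/def2-TZVP//B3LYP-D3(BJ)/def2-SVP in the gas phase on the substituted carbon at terminal nitrogen path, -74.3 kcal/mol, and that on the substituted carbon at substituted nitrogen path, -73.3 kcal/mol, are about the same.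

One last pair of barriers deserves your attention: the barrier in electronic energy above the separated molecules at B3LYP-D3(BJ)/def2-SVP in the gas phase on the substituted carbon at substituted nitrogen path, 11.5 kcal/mol, is lower than that on the substituted carbon at terminal nitrogen path, 14.5 kcal/mol.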